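Note to self, the step as drawn: `[nH]1c(=O)scc1-c1c[c:5]([O-:8])c(N)cc1.Fc1ccc([CH2:4][Br:6])cc1>>c1([c:5](cc(-c2csc([nH]2)=O)cc1)[O:8][CH2:4]c1ccc(F)cc1)N.[Br-:6]`.

On seeing these structures the forecaster pictured a single displacement at the benzylic carbon C4, with O8 coming in and bromide going. The forecaster reasoned that the two partners would be well bound before reaction and that this binding should raise the barrier a little. It judged that a delocalized oxygen anion should be less aggressive than an alkoxide. It reasoned that the neighbouring amino group should keep the charge fairly available. The forecaster assumed that the distant heterocycle would withdraw only modestly and that the para fluorine should have little net effect. The forecaster thought the benzylic carbon would be a favourable centre and that bromide should be a good leaving group. It inferred an exothermic step with an early transition state, and it thought a benzylic centre would tolerate fairly long partial bonds. The forecaster concluded that a real barrier should remain because the stabilized oxide would have to give up its delocalization and the partners would be well bound. The forecaster expected C4-Br6 to be stretched at the transition state and O8-C4 to be long beside a normal ether bond.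

The drawing shows an SN2 attack on an alkyl halide by an aryloxide.

In the substrate O8 bears the negative charge and is bonded to the ring carbon C5, and the amino group stands on the ring carbon next to C5. In the fluorobenzyl bromide C4 carries Br6, and the fluorine stands opposite the methylene group on its ring. As drawn, O8-C4 forms and C4-Br6 breaks.

The neural network potential OrbMol v2 gave geometries and energies. From here on, the measure is gas-phase electronic energy, from the complex of both partners, if nothing else is said.

How high is the step? Computed, it has a barrier that comes to 12.4 kcal/mol. The blind guess of 9.0 kcal/mol for the barrier came out 3.4 kcal/mol too low. The barrier comes from one initial conformer.

Next, the saddle point itself. For what follows, GFN2-xTB supplied both the charges and the Wiberg bond orders. Three bonds are worth a look: the computation yields a bond order of 0.27 for O8-C4 in the transition state, a bond order of 0.47 for C4-Br6 and a bond order of 1.29 for C5-O8. What about charge between the two partners? Here the substrate has given up charge at the saddle point, and the fluorobenzyl bromide has taken up charge at the transition state.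

Now the lengths. Take the carbon-bromine bond. The optimised structures give C4-Br6 at 1.99 Å at the reactant end and a C4-Br6 distance of 2.48 Å in the transition structure. The forecast of 2.33 Å for C4-Br6 came out 0.15 Å too short.

Last, the carbon-oxygen bond that is new in the product. That structure shows O8-C4 at 1.45 Å at the path's end, and the saddle point shows O8-C4 measuring 2.11 Å in the transition state. The forecast of 2.03 Å for O8-C4 lay 0.08 Å too short. The potential imitates ωB97M-V in def2-TZVPD.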